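`Fc1ccc(-c2cn[c:7]([N:5]=[N+:9]=[N-:4])[n:3]c2)cc1`

N3-N4 is the new bond to form, and it forms within one molecule: `Fc1ccc(-c2cn[c:7]([N:5]=[N+:9]=[N-:4])[n:3]c2)cc1>>Fc1ccc(-c2cn[c:7]3[n:5][n:9][n:4][n:3]3c2)cc1`. As drawn, from left to right, this step is an azide-tetrazole ring closure.

The starting material, `[N-:4]=[N+:9]=[N:5][c:7]1ncc(-c2ccc(F)cc2)c[n:3]1`, is a pyrimidine, a six-membered ring of four carbons and two nitrogens, and it carries two substituents. On C7, the ring carbon between the two nitrogens, sits the azide chain: N5 is bonded to C7, N9 stands in the middle with a formal plus charge, and N4 at the end has a formal minus charge. On the ring carbon across from C7 sits a phenyl ring with a fluorine at its para position. The two remaining ring carbons each carry a hydrogen. N3 is one of the two ring nitrogens. It bears no substituent, only its two ring neighbours, C7 and a ring carbon. The other ring nitrogen has the same surroundings as drawn, and here the ring closes on N3.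

No atom comes in and no atom leaves. N3-N4 forms, and this is the one new bond; no bond breaks. It closes a five-membered ring of C7, N5, N9, N4 and N3, a tetrazole fused to the pyrimidine through C7 and N3. C7-N5 gains double-bond character, and N5-N9 loses double-bond character. N9-N4 stays in place as a bond of the new ring. N3 now has three ring bonds, and the product is drawn with no formal charges.

Both barriers are electronic energies in the gas phase, counted from the reactant at its lowest located minimum, on geometries from B3LYP-D3(BJ)/def2-SVP. 24.9 kcal/mol at B3LYP-D3(BJ)/def2-SVP, 24.7 kcal/mol at B3LYP-D3(BJ)/def2-TZVP: this step's barrier moves by -0.2 kcal/mol between the two. Of its class 355 steps are computed alike: for them that move has a median of -0.1 kcal/mol, and eight of ten lie between -0.5 kcal/mol and +0.7 kcal/mol: this step lies inside that span. A small median move, -0.1 kcal/mol: on a next step of this class computed alike allow for 0.8 kcal/mol around the barrier at B3LYP-D3(BJ)/def2-SVP with the median added: so near the sum came to the barrier at B3LYP-D3(BJ)/def2-TZVP in eight of ten or more of these steps. On this step itself 24.9 kcal/mol with the median added gives 24.8 kcal/mol, 0.1 kcal/mol from the 24.7 kcal/mol at B3LYP-D3(BJ)/def2-TZVP: within that allowance.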